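I start at the reactant end, where every bond is still as drawn. One partner is `C[C-:1]=[N+:2]=[C:5](C)C`. In it C1 carries a formal negative charge and a methyl group, N2 carries a formal positive charge, and C5 carries two methyl groups. C1 and C5 are both joined to N2 by double bonds as drawn. The other partner is `[H]/N=[CH:9]/C`. Its C9 is doubly bonded to a nitrogen and holds a methyl group and H9.

Now the product, `[H]/N=[C:9](/C)[C:5](C)(C)/[N:2]=[CH:1]/C`. I go through it atom by atom. The former H9 sits on C1. C9 is attached to C5. I write down the changes. C1-H9 forms. C5-C9 forms. C9-H9 breaks. Two bonds form and one breaks, and N2 stays between C1 and C5 throughout. The imine nitrogen on C9 keeps its hydrogen and its double bond.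

What is open? Does all of this happen in a single passage, or is there a stop on the way? Where on the path does the transition state lie? How high is it? Does H9 leave C9 as quickly as it arrives at C1?

I need a yardstick for the bonds: by bond order is meant the Wiberg bond order in the IAO basis. I also need a convention for the energies: what follows is electronic energy at B3LYP-D3(BJ)/def2-SVP in the gas phase wherever nothing else is named, with each barrier counted from the complex of the two partners.

I take the outline of the path as my starting question. In the calculation, the path runs in one stage. I commit to that and walk along.

I stop at a point near the reactant end and look at three things: the gap from H9 to C1, the gap from C5 to C9, and the grip of C9 on H9. There, at 24% of the stretch of the path in which the bonds change the electronic energy at B3LYP-D3(BJ)/def2-SVP in the gas phase is 17.7 kcal/mol above the complex of the two partners, with C1-H9 at 1.88 Å (bond order 0.09), C5-C9 at 2.48 Å (0.10), C9-H9 at 1.12 Å (0.85).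

Next I want the top of the path. Its location is settled: the transition state lies at 54% of the stretch of the path in which the bonds change. I look at the same three distances again, and at the bond orders beside them. The optimised saddle point is the place where at 54% of the stretch of the path in which the bonds change the electronic energy at B3LYP-D3(BJ)/def2-SVP in the gas phase is 26.3 kcal/mol above the complex of the two partners, with C1-H9 at 1.58 Å (bond order 0.31), C5-C9 at 2.17 Å (0.37), C9-H9 at 1.25 Å (0.62).

How does the hydrogen stand between its two carbons there? By the computed bond orders, C1-H9 and C9-H9 are about equally far along at the transition state. And how is the saddle point to be classed as a whole? Here judged by how far the bond changes have come, the transition state is early.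

That leaves the height. For the path itself the calculation gives a barrier in electronic energy above the complex of the two partners at B3LYP-D3(BJ)/def2-SVP in the gas phase that comes to 26.3 kcal/mol. On the same geometries, the second method yields a barrier in electronic energy above the complex of the two partners at ωB97M-V/def2-TZVP//B3LYP-D3(BJ)/def2-SVP in the gas phase that comes to 28.6 kcal/mol.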